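`O=c1o[cH:4][cH:2][cH:9][c:8]1C(F)(F)F.FC(F)(F)[C:3]#[CH:6]>>O=C1O[C@@H:4]2[CH:2]=[CH:9][C@@:8]1(C(F)(F)F)[C:3](C(F)(F)F)=[CH:6]2`

`O=c1o[cH:4][cH:2][cH:9][c:8]1C(F)(F)F.O=[N+]([O-])c1ccc([C:3]#[CH:6])cc1>>O=C1O[C@H:4]2[CH:2]=[CH:9][C@:8]1(C(F)(F)F)[C:3](c1ccc([N+](=O)[O-])cc1)=[CH:6]2`

As drawn, from left to right, either reaction is a Diels-Alder reaction of a 2-pyrone with an alkyne.

The single change between the two structures lies on the alkyne: C3 carries a trifluoromethyl group in the trifluoromethyl member and a 4-nitrophenyl group in the 4-nitrophenyl member. In each alkyne, C6 is the terminal carbon and bears a hydrogen atom. The 4-nitrophenyl group is a benzene ring with a nitro group opposite the point of attachment. The other molecule is the same in both reactions: `O=c1o[cH:4][cH:2][cH:9][c:8]1C(F)(F)F`, a six-membered ring of five carbon atoms and one oxygen atom. The ring oxygen is bonded to the carbonyl carbon and to C4; from C4 the ring runs through C2 and C9 to C8, which bears a trifluoromethyl group of its own and is bonded to the carbonyl carbon. The diene is the chain C4, C2, C9, C8, with C2-C4 and C8-C9 drawn as double bonds.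

Two bonds form in both reactions, C8-C3 and C4-C6, and none is drawn as breaking. C8-C9 and C2-C4 drop to single bonds, C9-C2 rises to a double bond, and the triple bond C3-C6 is drawn as a double bond in the products. C3 is an atom that gains a bond, so the varied group stands directly on a reacting atom. Each product is a bridged bicyclic lactone. Its bridgeheads, C8 and C4, are linked by three bridges of two atoms each: the carbonyl carbon with the ring oxygen, C9-C2, and C3-C6.

The barriers are given in electronic energy, in the gas phase; the energies at both levels rest on the geometries optimised at B3LYP-D3(BJ)/def2-SVP; at 1.0 kcal/mol or less a gap counts as too close to call; the zero of both barriers is the separated molecules. At B3LYP-D3(BJ)/def2-SVP the barrier is 19.2 kcal/mol for the trifluoromethyl member and 15.3 kcal/mol for the 4-nitrophenyl member: the 4-nitrophenyl member has the lower barrier, by 3.9 kcal/mol. At ωB97M-V/def2-TZVP one finds a barrier of 24.4 kcal/mol for the trifluoromethyl member and of 23.6 kcal/mol for the 4-nitrophenyl member; at 0.8 kcal/mol apart the two are too close to call. From B3LYP-D3(BJ)/def2-SVP to ωB97M-V/def2-TZVP the trifluoromethyl member's barrier moves by +5.2 kcal/mol and the 4-nitrophenyl member's by +8.3 kcal/mol; the 4-nitrophenyl member's barrier less the trifluoromethyl member's makes a gap of -3.9 kcal/mol before the change and of -0.8 kcal/mol after, a move of 3.1 kcal/mol. Across 533 counted pairs of 315 reactions in this class, by size, the median move is 4.6 kcal/mol for a barrier and 0.6 kcal/mol for a gap, and eight gaps of ten move by 1.4 kcal/mol or less; among the 344 pairs with a called gap at B3LYP-D3(BJ)/def2-SVP the order is the same at ωB97M-V/def2-TZVP for 251, the other way round for 14 and too close to call for 79; this pair is one of those counted. If a further pair of this class is in question, the gap at ωB97M-V/def2-TZVP is usually found within 1.4 kcal/mol of the gap at B3LYP-D3(BJ)/def2-SVP; the barriers themselves move at least twice as far: 4.6 kcal/mol in the median against 0.6 kcal/mol; the 1.4 kcal/mol comes from the spread of the gaps' moves and says nothing of the error of either level. The gap of this pair moves by 3.1 kcal/mol, which lies beyond the 1.4 kcal/mol that covers eight cases of ten; the 4-nitrophenyl member has the lower barrier at B3LYP-D3(BJ)/def2-SVP; at ωB97M-V/def2-TZVP the two are too close to call.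

How often such an estimate holds was counted on some computed cases of the class; for further cases it may hold less often.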